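Student: How close can someone come to the barrier and the transition state of this reaction from the structures alone?

Tutor: Begin with what the forecaster had in hand. It could see the structures, the bonds that change, the level, the medium and what was asked, and it could see no number of the calculation. The step it looked at is this: `c1ccc([N-:4][N+:3]#[CH:8])cc1.COC(=O)OC[C:9]#[CH:7]>>COC(=O)OC[c:9]1[cH:8][n:3][n:4](-c2ccccc2)[cH:7]1`. The step drawn here, read from left to right, is a 1,3-dipolar cycloaddition of a nitrile imine to an alkyne. Partner A is `[CH:8]#[N+:3][N-:4]c1ccccc1`, which bears N3, N4 and C8, and partner B is `[CH:7]#[C:9]COC(=O)OC`, which bears C7 and C9.

Read the drawing slowly. Partner A has a triple bond between C8 and N3, a positive formal charge on N3 and a negative formal charge on N4, and N4 carries the phenyl ring. Partner B has a triple bond between C9 and C7. C9 carries the methylene that leads to the carbonate group, and C7 carries a hydrogen. Two bonds form, C8-C9 and N4-C7. The product has a five-membered ring holding C7, C8, C9, N3 and N4, with the phenyl ring still on N4 and the methylene still on C9.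

Now the reasoning from those structures. The forecaster pictured partner A as a bent, high-energy dipole with a strongly nucleophilic carbon end. The forecaster judged partner B to be an essentially unactivated alkyne, with the carbonate acting only as a weak inductive withdrawer across the methylene. From these two points the forecaster inferred a definite figure for the barrier. The forecaster argued that the more nucleophilic dipole carbon should make C8-C9 the shorter forming bond at the transition state, and it expected N4-C7 to be distinctly longer. The forecaster also reasoned that the step would be very exothermic, so the transition state should be early. Both forming bonds were expected to be still long at that point, and the partners should be only slightly bent.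

Turn now to the calculation, and take the geometry before any energy. The saddle point has a single imaginary frequency of 358i cm-1, and the path has a single stage. Look at the carbon-carbon contact, where the optimised structure has C8-C9 at 2.34 Å at the transition state. The forecast of 2.22 Å for C8-C9 turned out 0.12 Å too short, which counts as a hit. Across the ring, at the nitrogen end, the same structure has N4-C7 at 2.41 Å. The forecast of 2.45 Å for N4-C7 turned out 0.04 Å too long, which counts as a hit. For scale, compare C8-C9 at 1.42 Å at the product end of the path and N4-C7 at 1.37 Å.

Lengths are one measure of how far the bonds have come, and bond orders are another. A word on the yardstick: the charges are IAO charges and the bond orders are of Wiberg's kind, in the IAO basis, at B3LYP-D3(BJ)/def2-SVP. The saddle point carries a C8-C9 bond order of 0.22 at the transition state beside an N4-C7 bond order of 0.19. Within the partners' own frameworks it carries an N3-N4 bond order of 1.44, a C8-N3 bond order of 2.13 and a C9-C7 bond order of 2.63. C8-C9 has covered 17% of the way to its product bond order, and N4-C7 has covered 15% of the way to its product bond order. The two forming bonds have made 16% of their change in bond order on average. The calculation assigns a synchronicity of 0.93 at the transition state. C8-C9 and N4-C7 are about equally far along at the transition state. On the position along the path: the blind forecast that the transition state would be early holds: the transition state is early.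

Energies come next, and here the level is ωB97M-V/def2-TZVP//B3LYP-D3(BJ)/def2-SVP in the gas phase, energies are told in electronic energy and a barrier is measured from the separated molecules, save where something else is named. Over the whole step the calculation has a reaction energy that comes to -113.8 kcal/mol between the separate, relaxed molecules of the two sides, in electronic energy at ωB97M-V/def2-TZVP//B3LYP-D3(BJ)/def2-SVP in the gas phase. Between the separate partners, the gap from the HOMO of partner A to the LUMO of partner B at B3LYP-D3(BJ)/def2-SVP, 6.2 eV, and the gap from the HOMO of partner B to the LUMO of partner A at B3LYP-D3(BJ)/def2-SVP, 6.2 eV, are about the same. To see what reaching the saddle point costs, split the climb into its parts: the 9.8 kcal/mol of electronic energy to distort partner A, the 4.9 kcal/mol of electronic energy to distort partner B and the electronic interaction energy of -10.5 kcal/mol between them add up to the barrier of 4.2 kcal/mol in electronic energy above the separated molecules at B3LYP-D3(BJ)/def2-SVP in the gas phase. Now compare the methods on the same geometries: one set of structures, the saddle point and the minima on both sides as optimised at B3LYP-D3(BJ)/def2-SVP, gives a barrier in electronic energy above the separated molecules in the gas phase of 4.2 kcal/mol at B3LYP-D3(BJ)/def2-SVP, 2.5 kcal/mol at B3LYP-D3(BJ)/6-31G(d), 6.1 kcal/mol at M06-2X/6-31G(d), 9.2 kcal/mol at M06-2X/def2-TZVP and 7.5 kcal/mol at ωB97M-V/def2-TZVP. The blind forecast of 13.0 kcal/mol for the barrier in electronic energy above the separated molecules at ωB97M-V/def2-TZVP//B3LYP-D3(BJ)/def2-SVP in the gas phase turned out 5.5 kcal/mol too high.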